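What changes, bond by bond, in the step `O=[c:7]1[o:3][c:6](-c2ccc(Br)o2)[n:1][s:5]1>>O=[C:7]=[O:3].Brc1ccc([C:6]#[N+:1][S-:5])o1`, and what molecules stand on each side? C6 carries a furan ring through that ring's carbon next to its oxygen, and the furan's other carbon next to the oxygen carries a bromine atom. C7 carries an exocyclic oxygen, drawn as a carbonyl group, and has O3 and S5 as its ring neighbours. The step drawn here, read from left to right, is a loss of carbon dioxide from a 1,3,4-oxathiazol-2-one to a nitrile sulfide. The reactant `O=[c:7]1[o:3][c:6](-c2ccc(Br)o2)[n:1][s:5]1` is a neutral five-membered ring holding one sulfur, one nitrogen, one oxygen and two carbons. On the product side stand two molecules. One is carbon dioxide, `O=[C:7]=[O:3]`, made of C7, O3 and the carbonyl oxygen, with C7 doubly bonded to each oxygen. The other is the nitrile sulfide `[S-:5][N+:1]#[C:6]c1ccc(Br)o1`, an open chain running from the furan ring through C6 and N1 to the terminal S5. N1 bears a formal positive charge and S5 a formal negative charge. Two bonds break: C6-O3 and S5-C7. None of the bonds on the product side joins atoms that were apart in the reactant. C7-O3, a single bond in the ring, is a double bond in carbon dioxide, and C6-N1 is drawn as a triple bond in the nitrile sulfide. Electronic energies in the gas phase are used throughout; the two levels differ in how the energy is computed, not in the structures: the geometries are those of B3LYP-D3(BJ)/def2-SVP; by reaction energy is meant the difference between the separate, relaxed molecules of the two sides. For this step the calculation gives a reaction energy of 17.4 kcal/mol at M06-2X/def2-TZVP and of 22.0 kcal/mol at ωB97M-V/def2-TZVP: a shift of +4.6 kcal/mol. Over 261 counted steps of this class, the median shift is +4.7 kcal/mol, with eight of ten between +4.4 kcal/mol and +5.0 kcal/mol; this step, one of those counted, lies inside that span. For a further step of this class, the estimate of the reaction energy at ωB97M-V/def2-TZVP is the value at M06-2X/def2-TZVP plus 4.7 kcal/mol, usually to within 0.3 kcal/mol, that span's farthest reach from its median; the margin is on the shift between the two levels alone, not on how accurate either level is. This step by the rule: 17.4 kcal/mol plus 4.7 kcal/mol comes to 22.1 kcal/mol; the value computed at ωB97M-V/def2-TZVP is 22.0 kcal/mol; the difference, 0.1 kcal/mol, is inside the margin.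

How often such an estimate holds was counted on some computed cases of the class; for further cases it may hold less often.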